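Look at what is drawn: `CC/[CH:2]=[N+:4](/C)[O-:1].C[C:5](C)=[CH:3]C(F)(F)F>>CC[C@H:2]1[N:4](C)[O:1][C@@H:3](C(F)(F)F)[C:5]1(C)C`. At C2 you have an ethyl group and one hydrogen, and C2 is double-bonded to N4. N4 carries a methyl group and the formal plus charge, and O1, bonded to N4, carries the formal minus charge. On the other molecule, C5 bears two methyl groups, while C3 bears one hydrogen and the trifluoromethyl group. What has to happen? C2-C5 forms and O1-C3 forms. C2-N4 drops to a single bond, and C5-C3 drops to a single bond. The product's ring has five atoms: C2, N4, O1, C3 and C5.

The step drawn here, read from left to right, is a 1,3-dipolar cycloaddition of a nitrone to an alkene.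

Between the two sides lies a saddle point, and it is the exo one, with the trifluoromethyl group as reference group. Its reacting atoms form a ring of five atoms. The saddle point and the minima on both sides were optimised at B3LYP-D3(BJ)/def2-SVP, and every other level you meet today is a single point on those geometries. Your open questions are these: how high is the barrier at the geometry's own level, what is the reaction energy, and how far does each number differ at the other levels?

The setting, unless another is named: electronic energy, B3LYP-D3(BJ)/def2-SVP, the gas phase, with a barrier measured from the separated molecules. Here the calculation gives a barrier that comes to 12.3 kcal/mol in electronic energy above the separated molecules at B3LYP-D3(BJ)/def2-SVP in the gas phase. From left to right, the step has a reaction energy of -23.0 kcal/mol in electronic energy between the separate, relaxed molecules of the two sides at B3LYP-D3(BJ)/def2-SVP in the gas phase. And the dispersion term? At B3LYP-D3(BJ)/def2-SVP, in electronic energy, the D3(BJ) dispersion term lowers the barrier, counted from the separated molecules, by 11.1 kcal/mol.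

Now leave that term out: what stands at B3LYP/def2-SVP? You find a barrier that comes to 23.4 kcal/mol in electronic energy above the separated molecules at B3LYP/def2-SVP//B3LYP-D3(BJ)/def2-SVP in the gas phase. On the same geometries you also find a reaction energy of -12.2 kcal/mol in electronic energy between the separate, relaxed molecules of the two sides at B3LYP/def2-SVP//B3LYP-D3(BJ)/def2-SVP in the gas phase.

Next, change the basis set: what about B3LYP/6-31G(d)? Here you read a barrier that comes to 23.5 kcal/mol in electronic energy above the separated molecules at B3LYP/6-31G(d)//B3LYP-D3(BJ)/def2-SVP in the gas phase. The two sides of the step are separated by a reaction energy of -13.3 kcal/mol in electronic energy between the separate, relaxed molecules of the two sides at B3LYP/6-31G(d)//B3LYP-D3(BJ)/def2-SVP in the gas phase. In electronic energy in the gas phase, the change from B3LYP-D3(BJ)/def2-SVP to B3LYP/6-31G(d)//B3LYP-D3(BJ)/def2-SVP raises the barrier, counted from the separated molecules, by 11.2 kcal/mol.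

Now turn to PBE0-D3(BJ)/def2-TZVP. What stands there? You find a barrier that comes to 18.2 kcal/mol in electronic energy above the separated molecules at PBE0-D3(BJ)/def2-TZVP//B3LYP-D3(BJ)/def2-SVP in the gas phase. For the whole step you read a reaction energy of -22.4 kcal/mol in electronic energy between the separate, relaxed molecules of the two sides at PBE0-D3(BJ)/def2-TZVP//B3LYP-D3(BJ)/def2-SVP in the gas phase. In electronic energy in the gas phase, the change from B3LYP-D3(BJ)/def2-SVP to PBE0-D3(BJ)/def2-TZVP//B3LYP-D3(BJ)/def2-SVP raises the barrier, counted from the separated molecules, by 5.9 kcal/mol.

One level remains, ωB97X-D/6-311+G(d,p). What stands there? On those geometries you find a barrier that comes to 18.8 kcal/mol in electronic energy above the separated molecules at ωB97X-D/6-311+G(d,p)//B3LYP-D3(BJ)/def2-SVP in the gas phase. For the whole step you read a reaction energy of -24.6 kcal/mol in electronic energy between the separate, relaxed molecules of the two sides at ωB97X-D/6-311+G(d,p)//B3LYP-D3(BJ)/def2-SVP in the gas phase. In electronic energy in the gas phase, the change from B3LYP-D3(BJ)/def2-SVP to ωB97X-D/6-311+G(d,p)//B3LYP-D3(BJ)/def2-SVP raises the barrier, counted from the separated molecules, by 6.5 kcal/mol.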